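The question is how the step `C[SiH2:6][C:4](C1CCCC1)=[O:3]>>C[SiH2:6][O:3][C:4]C1CCCC1` runs: which bonds change, where the transition state lies and how high the barrier is.

On the left of the arrow, C4 carries the cyclopentyl ring, the carbonyl oxygen O3 and Si6, and Si6 carries a methyl group and two hydrogens besides. On the right of the arrow, O3 is bonded to both Si6 and C4, and C4 keeps the ring. Read off the drawing, Si6-O3 forms, Si6-C4 breaks and C4-O3 drops to a single bond. As drawn, from left to right, this step is a 1,2-shift of silicon from carbon to oxygen in an acylsilane.

From these structures one would expect a three-membered arrangement with Si6 bridging C4 and O3. The forecaster reasoned that silicon could tolerate an expanded coordination sphere and that lone pairs on O3 could reach toward it. The forecaster concluded that Si6-O3 would change before Si6-C4. The forecaster argued that one shared geometry would couple the two events, so the path should run in a single stage. The forecaster expected a clearly uphill step, and it reasoned that the transition state should resemble the product and lie late. The forecaster reasoned that breaking Si6-C4 and sacrificing carbonyl pi bonding should demand an energy only partly repaid by Si6-O3 at the transition state.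

Turning to the calculation, two conventions apply. Unless something else is named, barriers are counted from the minimum at the reactant end of the path and given in electronic energy, in the gas phase, at B3LYP-D3(BJ)/def2-SVP. By bond order is meant the Wiberg bond order in the IAO basis.

At Si6, the two bonds to watch are Si6-O3 and Si6-C4. Once 1% of the stretch of the path in which the bonds change lies behind, the electronic energy at B3LYP-D3(BJ)/def2-SVP in the gas phase has come to 28.6 kcal/mol above the minimum at the reactant end of the path; Si6-O3 measures 2.17 Å (bond order 0.13), Si6-C4 measures 1.93 Å (0.83).

Where does the transition state lie? The transition state lies at 40% of the stretch of the path in which the bonds change. Si6-O3 is further along than Si6-C4 at the transition state. The blind forecast that the transition state would be late does not hold: the two forming and breaking bonds have made 55% of their change in bond order at the transition state, on average: by that measure (under 40% early, over 60% late) it is central; where it lies on the way, in per cent of the stretch, is another measure.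

Do the two bonds change together or one after the other? Si6-O3 has made half of its change by 29% of the stretch of the path in which the bonds change, and Si6-C4 has made half of its change by 42% of that stretch. The blind forecast that Si6-O3 would change before Si6-C4 along the path has the numbers leaning its way: they put Si6-O3 ahead, though not by enough on every measure for a firm call. As for the shape of the path, the forecast that the path would run in one stage holds: the path runs in one stage.

How high is the climb? The calculation gives a barrier of 30.2 kcal/mol at ωB97M-V/def2-TZVP//B3LYP-D3(BJ)/def2-SVP in the gas phase, in electronic energy, above the minimum at the reactant end of the path. The path itself has a barrier of 37.4 kcal/mol at B3LYP-D3(BJ)/def2-SVP in the gas phase, in electronic energy, above the minimum at the reactant end of the path. The blind forecast of 33.0 kcal/mol for the barrier in electronic energy above the minimum at the reactant end of the path at B3LYP-D3(BJ)/def2-SVP in the gas phase lies 4.4 kcal/mol under the calculated value.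

Si6-O3 and Si6-C4 are the bonds to check again. Once 75% of the stretch of the path in which the bonds change lies behind, the electronic energy at B3LYP-D3(BJ)/def2-SVP in the gas phase has come to 35.6 kcal/mol above the minimum at the reactant end of the path; Si6-O3 measures 1.76 Å (bond order 0.60), Si6-C4 measures 2.32 Å (0.21). The step as a whole comes with a reaction energy of 33.7 kcal/mol at B3LYP-D3(BJ)/def2-SVP in the gas phase, in electronic energy, between the minima at the two ends of the path.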